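`Clc1cccc([N:3]=[N+:7]=[N-:1])c1.COC(=O)[CH:8]=[CH2:2]`

Start with what hangs on the reacting atoms. The azide is a chain of three nitrogen atoms, N3, N7 and N1. N3 is bonded to a benzene ring that carries a chlorine atom, N7 in the middle has the formal positive charge, and terminal N1 has the formal negative charge and no other group. The alkene has a carbon-carbon double bond between C2 and C8. C2 is a methylene end with two hydrogens. C8 has one hydrogen and the methyl ester group.

The change is drawn as `Clc1cccc([N:3]=[N+:7]=[N-:1])c1.COC(=O)[CH:8]=[CH2:2]>>COC(=O)[C@@H:8]1[N:1]=[N:7][N:3](c2cccc(Cl)c2)[CH2:2]1`. The step drawn here, read from left to right, is a 1,3-dipolar cycloaddition of an azide to an alkene.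

The product as drawn holds a five-membered ring. Its members run C8, N1, N7, N3, C2 and back to C8. Two bonds form, N3-C2 and N1-C8, so the nitrogen that carries the benzene ring is joined to the methylene end, and the terminal nitrogen to the carbon that carries the ester group. C2-C8 drops to a single bond, and so does N3-N7. The ester group stays on C8 and the benzene ring stays on N3.

Now the path itself. Here the level is B3LYP-D3(BJ)/def2-SVP in the gas phase, energies are told in electronic energy and a barrier is measured from the complex of the two partners, save where something else is named. The bond orders are of Wiberg's kind, in the IAO basis. The pairs of atoms to watch are N3 with C2 and N1 with C8. 3% of the way along the stretch of the path in which the bonds change, the electronic energy at B3LYP-D3(BJ)/def2-SVP in the gas phase lies 9.4 kcal/mol above the complex of the two partners; N3-C2 measures 2.48 Å (bond order 0.07), N1-C8 measures 2.72 Å (0.04).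

Where on the path does the transition state lie? The transition state lies at 47% of the stretch of the path in which the bonds change. There the reacting atoms form a ring of five atoms. The carbonyl group on C8 takes no part in the reaction and is s-cis: its oxygen stands on the same side of its bond to C8 as the double bond C2-C8.

How high is the barrier at that point? The climb comes out as an 18.5 kcal/mol barrier at B3LYP-D3(BJ)/def2-SVP in the gas phase, in electronic energy, above the complex of the two partners. Beside it stands a 21.8 kcal/mol barrier at ωB97M-V/def2-TZVP//B3LYP-D3(BJ)/def2-SVP in the gas phase, in electronic energy, above the complex of the two partners.

What share of their change in bond order have the forming bonds made at the transition state? At the transition state the two forming bonds stand, on average, at 36% of their change in bond order; under 40% counts as early and over 60% as late, so it is early; the per cent of the stretch measures something else, the place on the way.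

The path has a single stage.

The bonds to read again are N3-C2 and N1-C8. 100% of the way along the stretch of the path in which the bonds change, the electronic energy at B3LYP-D3(BJ)/def2-SVP in the gas phase lies 11.6 kcal/mol below the complex of the two partners; N3-C2 measures 1.53 Å (bond order 0.93), N1-C8 measures 1.60 Å (0.90). From the point at 100% of that stretch the energy has 6.8 kcal/mol yet to fall to the minimum at the product end of the path. For the whole step the calculation finds a -18.4 kcal/mol reaction energy at B3LYP-D3(BJ)/def2-SVP in the gas phase, in electronic energy, between the minima at the two ends of the path.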